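The forecaster thought about separated charges on seeing what we have on the board: `C(CC)[NH2+:10][C@@](CO[C@@H]1CCN(C1)c1cc(F)cc(c1)C(F)(F)F)([O-:1])OCC(F)(F)F.[nH:8]1[c:9](cccc1)=[O:3]>>C1C[C@@H](OC[C@]([NH:10]CCC)([OH:1])OCC(F)(F)F)CN1c1cc(cc(c1)C(F)(F)F)F.c1[n:8][c:9](ccc1)[OH:3]`.

The step is a proton relay via 2-pyridone that turns a zwitterionic tetrahedral adduct into the neutral one.

Let us read the drawing slowly. On the left, N10 carries a positive charge and O1 a negative one, both on the same adduct, while the pyridone has H8 on N8 and O3 on C9. Two bonds form, O1-H8 and H10-O3, and two break, N10-H10 and N8-H8.

The forecaster reasoned that nothing would stabilise those separated charges in the gas phase. It argued that O1 should be a powerful base and N10-H10 a strong acid. The pyridone was thought to bridge the two sites through two weak contacts. The alkoxide was thought to be the most basic site, so H8 should move first. The forecaster expected H8 to sit mostly on O1 in the transition state, with O1-H8 close to a normal hydroxyl bond. It reasoned that the loss of H8 should make O3 much more basic. N10-H10 was thought to be only moderately stretched, since its proton should be in the early phase of transfer. The forecaster judged that the barrier would mostly reflect the cost of stretching that ammonium bond with the charge partly separated. The weak contacts should keep that cost down.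

Now we turn to the calculation.

The origin of the geometries and energies is OrbMol v2, which is a neural network potential.

Values are gas-phase electronic energy, measured from the minimum on the reactant side; in that minimum the molecules form a single complex.

How high is this step? We find a barrier of 4.9 kcal/mol. The barrier counts from a single conformer and arrangement of the partners, and a lower one is not ruled out.

The blind guess of 3.0 kcal/mol for the barrier came out 1.9 kcal/mol too low.

The overall balance of the step comes as a reaction energy of -3.8 kcal/mol from start to end of the path, where the products stay together as one complex.

Let us look at the pyridone next. The reactant has N8-H8 at 1.04 Å at the start of the path, and the saddle point has N8-H8 measuring 1.13 Å in the transition structure. On the oxygen of the pyridone, the saddle point has an H10-O3 distance of 1.18 Å in the transition structure, and the product has H10-O3 at 0.99 Å at the path's end.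

Bond orders are of Wiberg's kind, computed with GFN2-xTB.

Around the pyridone we read an N8-H8 bond order of 0.63 in the transition structure, an H10-O3 bond order of 0.48 and an O3-C9 bond order of 1.32.

Now we move across to the alkoxide oxygen. The product has O1-H8 at 1.00 Å in the path's last minimum, and the saddle point has O1-H8 measuring 1.39 Å in the transition state.

The forecast of 1.10 Å for O1-H8 turned out 0.29 Å too short.

The same saddle point has an O1-H8 bond order of 0.24.

H10-O3 in the transition structure, 1.18 Å, is shorter than O1-H8, 1.39 Å. The guess that H8 would move first did not hold, as H10 is further along in its transfer.

That brings us to the ammonium nitrogen, where the saddle point shows an N10-H10 bond order of 0.38 at the saddle point. The reactant has N10-H10 of length 1.05 Å at the reactant end of the path, and the saddle point has N10-H10 at 1.33 Å in the transition state.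

The forecast of 1.20 Å for N10-H10 came out 0.13 Å too short. The potential was trained to match ωB97M-V in def2-TZVPD. The energy of the saddle point was lowered by three tenths of a kcal/mol, to match DFT on related steps. The electronic energies hold no zero-point energy, and a hydrogen moves in this step.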